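`Cl[C:9]#[N+:6][N-:8]c1ccccc1.C[C:5]#[CH:7]`

Two bonds have to be made, C9-C5 and N8-C7, in `Cl[C:9]#[N+:6][N-:8]c1ccccc1.C[C:5]#[CH:7]>>C[c:5]1[c:9](Cl)[n:6][n:8](-c2ccccc2)[cH:7]1`. The step drawn here, read from left to right, is a 1,3-dipolar cycloaddition of a nitrile imine to an alkyne. Reading the drawing as a bench chemist does, C9 carries the chlorine, N8 carries the phenyl group, C5 carries the methyl group and C7 carries a hydrogen. Nothing is drawn as breaking, but the triple bonds C9-N6 and C5-C7 of the starting materials end up as bonds of the new ring. The product is a five-membered ring running C5, C9, N6, N8, C7 and back to C5. At the saddle point the reacting atoms form a ring of five atoms. The saddle point and the minima on both sides were optimised at B3LYP-D3(BJ)/def2-SVP, and every other level here is a single point on those same structures. Someone planning this step wants two answers. How high is the barrier? And how far does that figure differ from one level to the next?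

What follows is electronic energy at B3LYP-D3(BJ)/def2-SVP in the gas phase, with each barrier counted from the separated molecules, wherever nothing else is named. Take the basis set alone: in electronic energy in the gas phase, the change from B3LYP-D3(BJ)/def2-SVP to B3LYP-D3(BJ)/def2-TZVP//B3LYP-D3(BJ)/def2-SVP raises the barrier, counted from the separated molecules, by 2.2 kcal/mol. Now a different functional on the same basis set: in electronic energy in the gas phase, the change from B3LYP-D3(BJ)/def2-SVP to PBE0-D3(BJ)/def2-SVP//B3LYP-D3(BJ)/def2-SVP moves the barrier, counted from the separated molecules, by 0.1 kcal/mol: the two values count as about the same. Three levels remain, and each differs in both functional and basis set. For the first of them, in electronic energy in the gas phase, the change from B3LYP-D3(BJ)/def2-SVP to M06-2X/6-311+G(d,p)//B3LYP-D3(BJ)/def2-SVP raises the barrier, counted from the separated molecules, by 3.3 kcal/mol. For the second, in electronic energy in the gas phase, the change from B3LYP-D3(BJ)/def2-SVP to ωB97X-D/6-311+G(d,p)//B3LYP-D3(BJ)/def2-SVP raises the barrier, counted from the separated molecules, by 3.7 kcal/mol. For the third, in electronic energy in the gas phase, the change from B3LYP-D3(BJ)/def2-SVP to ωB97M-V/def2-TZVP//B3LYP-D3(BJ)/def2-SVP raises the barrier, counted from the separated molecules, by 4.0 kcal/mol.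

Now the barriers themselves, in that same order. The starting figure for this step is a barrier of 2.6 kcal/mol above the separated molecules, in electronic energy at B3LYP-D3(BJ)/def2-SVP in the gas phase. With the basis set changed, the step faces a barrier of 4.8 kcal/mol above the separated molecules, in electronic energy at B3LYP-D3(BJ)/def2-TZVP//B3LYP-D3(BJ)/def2-SVP in the gas phase. With the other functional, it has a barrier of 2.5 kcal/mol above the separated molecules, in electronic energy at PBE0-D3(BJ)/def2-SVP//B3LYP-D3(BJ)/def2-SVP in the gas phase. Next stands a barrier of 5.9 kcal/mol above the separated molecules, in electronic energy at M06-2X/6-311+G(d,p)//B3LYP-D3(BJ)/def2-SVP in the gas phase. After it comes a barrier of 6.3 kcal/mol above the separated molecules, in electronic energy at ωB97X-D/6-311+G(d,p)//B3LYP-D3(BJ)/def2-SVP in the gas phase. The list closes with a barrier of 6.6 kcal/mol above the separated molecules, in electronic energy at ωB97M-V/def2-TZVP//B3LYP-D3(BJ)/def2-SVP in the gas phase.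

What about the two ends of the path? Going from the two starting materials to the ring, the step has a reaction energy of -112.3 kcal/mol between the separate, relaxed molecules of the two sides, in electronic energy at B3LYP-D3(BJ)/def2-SVP in the gas phase. Then come a reaction energy of -104.3 kcal/mol between the separate, relaxed molecules of the two sides, in electronic energy at B3LYP-D3(BJ)/def2-TZVP//B3LYP-D3(BJ)/def2-SVP in the gas phase and a reaction energy of -123.7 kcal/mol between the separate, relaxed molecules of the two sides, in electronic energy at PBE0-D3(BJ)/def2-SVP//B3LYP-D3(BJ)/def2-SVP in the gas phase. Next come a reaction energy of -113.8 kcal/mol between the separate, relaxed molecules of the two sides, in electronic energy at M06-2X/6-311+G(d,p)//B3LYP-D3(BJ)/def2-SVP in the gas phase and a reaction energy of -115.7 kcal/mol between the separate, relaxed molecules of the two sides, in electronic energy at ωB97X-D/6-311+G(d,p)//B3LYP-D3(BJ)/def2-SVP in the gas phase. The final figure is a reaction energy of -115.5 kcal/mol between the separate, relaxed molecules of the two sides, in electronic energy at ωB97M-V/def2-TZVP//B3LYP-D3(BJ)/def2-SVP in the gas phase.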